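In `Cl[C:5]#[N+:6][O-:4].O=C1CCC[C:9](Cl)=[CH:1]1>>O=C1CCC[C@:9]2(Cl)[O:4][N:6]=[C:5](Cl)[C@H:1]12`, you have two bonds to make, C5-C1 and O4-C9, and no bond has to be broken outright. What else has to give way? C5-N6 drops to a double bond, and C1-C9 drops to a single bond.

Now read the two molecules in turn. On the left stands `[O-:4][N+:6]#[C:5]Cl`, a nitrile oxide: C5 carries a chlorine and is triple-bonded to N6, N6 bears a formal positive charge, and O4 bears a formal negative charge. The second molecule, `O=C1[CH:1]=[C:9](Cl)CCC1`, is a ketone in a six-membered ring of carbon atoms. Its double bond runs between C1 and C9. C1 carries one hydrogen and stands next to the ketone carbon; C9 carries a chlorine and stands next to a methylene group.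

Which end of the chain meets which carbon? Look at the product, `O=C1CCC[C@:9]2(Cl)[O:4][N:6]=[C:5](Cl)[C@H:1]12`. There C5 is bonded to C1, and O4 is bonded to C9, so the oxygen sits on the chlorine-bearing carbon. What has become of the rest? N6 keeps its bond to O4 and now has a double bond to C5, and C5 keeps its chlorine. N6 and O4 carry no formal charge in the product. A new ring runs through C1, C9, O4, N6 and C5, and it shares C1 and C9 with the original ring. C1 now holds a hydrogen, the ketone carbon, C5 and C9, while C9 holds a chlorine, O4, C1 and a methylene group: four different groups on each.

Between the complex and the product lies one saddle point, where the reacting atoms C5, N6, O4, C9 and C1 form a ring of five atoms. How high does this step reach?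

Each number in a solvent rests on single points at the gas-phase geometries, in electronic energy at B3LYP-D3(BJ)/def2-SVP, and is set against the gas phase; the barrier is counted from the complex of the two partners; up to 0.5 kcal/mol counts as about the same.

The calculation finds a barrier of 11.4 kcal/mol in the gas phase for this step.

C9 carries its chlorine on both sides of the reaction.

With the conductor-like model, acetonitrile raises the barrier by 0.2 kcal/mol; toluene raises it by 0.1 kcal/mol: both count as about the same as in the gas phase.

With SMD, acetonitrile lowers the barrier by 0.2 kcal/mol; toluene raises it by 0.2 kcal/mol: both count as about the same as in the gas phase.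

The conductor-like model and SMD lie within 0.5 kcal/mol of each other in the barrier, for each solvent.

Charges are IAO charges.

The labelled atoms are C5, N6 and O4 of the nitrile oxide and C1 and C9 of the ketone's ring; at them C5-C1 and O4-C9 form, C5-N6 drops to a double bond, and C1-C9 drops to a single bond.

The labelled atoms bear 0.21 e less charge, whatever its sign, at the transition state than at the reactant end of the path.

Take 100 steps computed alike whose labelled atoms bear over 0.10 e less charge, signs aside, at the transition state: acetonitrile in the conductor-like model lowers the barrier in 31 of them, leaves it about the same in 37 and raises it in 32; this step is among the 37 with about the same barrier; in SMD acetonitrile leaves this step's barrier about the same.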